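`CC(C)(C)[C:9]#[CH:8].C[S:2][OH:7]>>CC(C)(C)/[CH:9]=[CH:8]/[S@:2](C)=[O:7]`

`FC(F)(F)[C:9]#[CH:8].C[S:2][OH:7]>>C[S@@:2](/[CH:8]=[CH:9]/C(F)(F)F)=[O:7]`

Read from left to right, both reactions drawn here are of one class: each is a syn addition of a sulfenic acid to an alkyne over five centres, giving the vinyl sulfoxide.

The tert-butyl member and the trifluoromethyl member start from the same sulfenic acid: S2 carries a methyl group and is bonded to O7, and O7 carries H7. The alkyne of each member is terminal, with C8 bearing a hydrogen atom and joined by a triple bond to C9. In both members, two bonds form and one breaks: C9-H7 and C8-S2 form, and O7-H7 breaks. The triple bond C9-C8 becomes a double bond, and so does the single bond S2-O7. The one changed group is the substituent on C9: tert-butyl in the tert-butyl member, trifluoromethyl in the trifluoromethyl member. It stands directly on a reacting atom that gains a bond, and C8 lies next to that atom. In each product, S2 bears the methyl group, O7 and C8, and the changed group stands trans to S2 across C9-C8.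

The two barriers have the same kind of zero: the separated molecules; each structure is the one optimised in the gas phase, with the solvent model added by a single-point calculation; which barrier is the lower is said only for gaps over 1.0 kcal/mol; all barriers here are electronic energies from one level, B3LYP-D3(BJ)/def2-SVP. In the gas phase one finds a barrier of 9.5 kcal/mol for the tert-butyl member and of 3.3 kcal/mol for the trifluoromethyl member: the two lie 6.2 kcal/mol apart, and the trifluoromethyl member has the lower barrier. The barriers in a conductor-like polarizable continuum model of acetonitrile are 12.6 kcal/mol for the tert-butyl member and 4.8 kcal/mol for the trifluoromethyl member; the gap is 7.8 kcal/mol, and the lower barrier is the trifluoromethyl member's. With the change of medium the tert-butyl member's barrier moves by +3.1 kcal/mol and the trifluoromethyl member's by +1.5 kcal/mol; the gap, the trifluoromethyl member's barrier less the tert-butyl member's, goes from -6.2 kcal/mol to -7.8 kcal/mol: a move of 1.6 kcal/mol. Among 212 counted pairs that 169 reactions of the class form, a gap moves by 0.3 kcal/mol in the median where a barrier moves by 2.8 kcal/mol (sizes alone), and by 0.8 kcal/mol or less in eight pairs of ten; where the gap is called in the gas phase, in 99 pairs, the order holds in the conductor-like model of acetonitrile in 84, turns in none and is too close to call in 15; this pair is one of those counted. Turning to a further pair of the class, take the gap in the gas phase as the estimate of the gap in the conductor-like model of acetonitrile, usually to within 0.8 kcal/mol; a barrier by itself moves by 2.8 kcal/mol in the median, at least twice as far as a gap (0.3 kcal/mol); how true the continuum model is lies outside these numbers. With 1.6 kcal/mol, the move of this pair's gap lies beyond the allowance of 0.8 kcal/mol; the order of the two holds, with the trifluoromethyl member the lower in the gas phase as in the conductor-like model of acetonitrile.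

How often such an estimate holds was counted on some computed cases of the class; for further cases it may hold less often.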